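`CC[C:1](C(=O)OC)=[N+:4]=[N-:2].c1coc([C:5]#[CH:8])c1`

What is the barrier of the step below, and how does the number change with the kind of energy quoted?

As drawn, C1 carries an ethyl group and a methyl ester group and is bonded to N4, which is bonded to the terminal N2. In the other molecule, C5 carries a furan ring and C8 carries a hydrogen, and a triple bond joins these two carbons. The reaction as drawn is `CC[C:1](C(=O)OC)=[N+:4]=[N-:2].c1coc([C:5]#[CH:8])c1>>CC[C@@:1]1(C(=O)OC)[N:4]=[N:2][C:5](c2ccco2)=[CH:8]1`.

The step drawn here, read from left to right, is a 1,3-dipolar cycloaddition of a diazo compound to an alkyne.

C1-C8 forms and N2-C5 forms, so a ring of five atoms closes: C1, N4, N2, C5 and C8. C1-N4 drops to a single bond, and C5-C8 drops to a double bond. C1 keeps its ethyl and ester groups, and C5 keeps the furan ring.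

The forecaster reasoned that the ester group should lower the frontier orbital energy of the dipole, and that the furan-bearing alkyne should be a fair partner. Against that, building a quaternary carbon at C1 and losing the stabilised diazo unit should push the barrier up. The forecaster expected the reaction to run downhill. It reasoned that the product ring with its saturated carbon and the lost conjugation of the diazo ester should keep the energy release in check.

Now for the height of the climb. Here the level is ωB97M-V/def2-TZVP//B3LYP-D3(BJ)/def2-SVP in the gas phase, energies are told in electronic energy and a barrier is measured from the separated molecules, save where something else is named. The bare electronic energy is the starting point, and the calculation gives a barrier of 14.8 kcal/mol above the separated molecules, in electronic energy at ωB97M-V/def2-TZVP//B3LYP-D3(BJ)/def2-SVP in the gas phase. Concerning this height, the blind forecast of 23.0 kcal/mol for the barrier in electronic energy above the separated molecules at ωB97M-V/def2-TZVP//B3LYP-D3(BJ)/def2-SVP in the gas phase came out 8.2 kcal/mol too high.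

From here the question moves through the kinds of energy, one at a time. Next comes a barrier of 15.5 kcal/mol above the separated molecules, in electronic energy with zero-point energy at ωB97M-V/def2-TZVP//B3LYP-D3(BJ)/def2-SVP in the gas phase. Then comes a barrier of 15.2 kcal/mol above the separated molecules, in enthalpy at ωB97M-V/def2-TZVP//B3LYP-D3(BJ)/def2-SVP in the gas phase.

The free energy of activation is the free energy of the saddle point minus that of the separated molecules, each taken in its standard state. For this step that quantity comes to a barrier of 28.2 kcal/mol above the separated molecules, in free energy (harmonic, 1 atm) at ωB97M-V/def2-TZVP//B3LYP-D3(BJ)/def2-SVP in the gas phase. Going from electronic energy to free energy (harmonic, 1 atm) at B3LYP-D3(BJ)/def2-SVP in the gas phase raises the barrier, counted from the separated molecules, by 13.4 kcal/mol. The treatment of the low modes is the next choice, and it leads to a barrier of 29.2 kcal/mol above the separated molecules, in free energy (low modes after Grimme, 1 atm) at ωB97M-V/def2-TZVP//B3LYP-D3(BJ)/def2-SVP in the gas phase. The standard state is the remaining choice. The same step then shows a barrier of 26.3 kcal/mol above the separated molecules, in free energy (harmonic, 1 M) at ωB97M-V/def2-TZVP//B3LYP-D3(BJ)/def2-SVP in the gas phase. With the low modes treated as before, it shows a barrier of 27.3 kcal/mol above the separated molecules, in free energy (low modes after Grimme, 1 M) at ωB97M-V/def2-TZVP//B3LYP-D3(BJ)/def2-SVP in the gas phase.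

The step ends in the ring `CC[C@]1(C(=O)OC)C=C(c2ccco2)N=N1`, and what remains is where it leads.

The path has a reaction energy of -45.9 kcal/mol between the minima at the two ends of the path, in electronic energy at ωB97M-V/def2-TZVP//B3LYP-D3(BJ)/def2-SVP in the gas phase.

The same path shows a reaction energy of -40.4 kcal/mol between the minima at the two ends of the path, in electronic energy at B3LYP-D3(BJ)/def2-SVP in the gas phase.

The whole step has a reaction energy of -51.4 kcal/mol between the separate, relaxed molecules of the two sides, in electronic energy at ωB97M-V/def2-TZVP//B3LYP-D3(BJ)/def2-SVP in the gas phase.

The blind forecast of -31.0 kcal/mol for the reaction energy in electronic energy between the separate, relaxed molecules of the two sides at ωB97M-V/def2-TZVP//B3LYP-D3(BJ)/def2-SVP in the gas phase came out 20.4 kcal/mol too high.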